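The bond to be made in `Fc1ccccc1[N+:2]([CH-:4][CH:6]=[CH2:3])=[CH2:9]>>Fc1ccccc1[N:2]1[CH:4]=[CH:6][CH2:3][CH2:9]1` is C9-C3, and what has to be given up is the second bond of each of the drawn double bonds N2-C9 and C6-C3. As drawn, from left to right, this step is a 1,5-electrocyclisation of a C-vinyl azomethine ylide. The reactant is an open chain with formal charges on two neighbouring atoms: N2 carries the positive charge and C4 the negative one. Three groups surround N2: the methylene carbon C9, held by the double bond, the chain carbon C4, and a benzene ring with fluorine on the carbon next to the point of attachment. C4 bears one hydrogen and a vinyl group made up of C6, also with one hydrogen, and the methylene end C3. The two atoms that meet, C9 and C3, each carry two hydrogens and no other substituent. The product carries no formal charge. Its new ring has five atoms, in the sequence N2, C4, C6, C3, C9, and the fluorinated benzene ring is a substituent on its nitrogen. In this ring C4-C6 rises to a double bond, and C3 and C9 are adjacent methylene carbons.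

By reaction energy is meant the difference between the reactant and the product, each at its lowest located minimum; the energies are electronic, in the gas phase; only the level of the energy changes: the geometries are those of B3LYP-D3(BJ)/def2-SVP. This step's reaction energy reads -46.8 kcal/mol at M06-2X/def2-TZVP and -48.7 kcal/mol at ωB97M-V/def2-TZVP; the shift is -1.9 kcal/mol. Among the 124 steps counted for this class, shifts run from -4.4 kcal/mol to -2.1 kcal/mol in eight cases of ten, with a median of -3.5 kcal/mol; this step is among those counted and lies over that span. On a further step of the class, the class's rule gives its reaction energy at ωB97M-V/def2-TZVP as the one at M06-2X/def2-TZVP less 3.5 kcal/mol; the margin is 1.4 kcal/mol, that span's farthest reach from its median; the margin is on the shift between the two levels alone, not on how accurate either level is. For this step the rule yields -46.8 kcal/mol less 3.5 kcal/mol, that is -50.3 kcal/mol, where ωB97M-V/def2-TZVP gives -48.7 kcal/mol; the difference, 1.6 kcal/mol, is outside the margin.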